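The question: how far does the barrier of this step depend on the kind of calculation, does the step go with its class, and what is to be allowed for on a next step of that class?

The drawn reaction carries its groups on the reacting atoms: `C/[N+:3]([CH2-:7])=[CH:1]/[C:6](C)=O.FC(F)(F)[CH:8]=[CH2:2]>>C[N:3]1[CH2:7][CH2:2][C@@H:8](C(F)(F)F)[C@H:1]1[C:6](C)=O`. The step drawn here, read from left to right, is a 1,3-dipolar cycloaddition of an azomethine ylide to an alkene.

The first molecule, `[CH2-:7]/[N+:3](C)=[CH:1]\[C:6](C)=O`, is a chain of three atoms, C7, N3 and C1, with the nitrogen in the middle. N3 carries a methyl group and a formal positive charge, and is double-bonded to C1. C7 is a methylene end with a formal negative charge. C1 carries one hydrogen and an acetyl group, attached through its carbonyl carbon C6, which bears the oxygen and a methyl group. The second molecule, `[CH2:2]=[CH:8]C(F)(F)F`, is a terminal alkene: C2 is a methylene end, and C8 carries one hydrogen and a trifluoromethyl group.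

The ends of the chain, C1 and C7, meet the two alkene carbons, C8 and C2. Two bonds form in the same step: C1-C8 joins the carbon with the acetyl group to the carbon with the trifluoromethyl group, and C7-C2 joins the two methylene ends. C8-C2 and N3-C1 each drop to a single bond. The product, `C[C:6](=O)[C@@H:1]1[C@H:8](C(F)(F)F)[CH2:2][CH2:7][N:3]1C`, has a new five-membered ring of N3, C7, C2, C8 and C1 and carries no formal charges. Its ring nitrogen N3 is neutral and bears the methyl group.

Both barriers are electronic energies in the gas phase, counted from the complex of the two partners, on geometries from B3LYP-D3(BJ)/def2-SVP. The path computed for this step runs through the exo saddle point, though the endo one is lower in energy. The two molecules first bind to a complex that lies 3.1 kcal/mol below them at B3LYP/def2-SVP; from the separated molecules the saddle point stands at 7.8 kcal/mol: the barriers here count from the complex, where the climb starts. Keep basis-set superposition in mind: with a double-zeta basis, partners that sit close use each other's basis functions, so the complex and the saddle point both come out a few kcal/mol too low relative to the separated molecules. This step's barrier is 10.9 kcal/mol at B3LYP/def2-SVP and 7.7 kcal/mol at B3LYP-D3(BJ)/def2-SVP: it moves by -3.2 kcal/mol. That move has a median of -2.1 kcal/mol in its class (308 steps computed alike) and runs from -3.2 kcal/mol to -1.3 kcal/mol in eight of ten: this step lies at the lower edge of that span. What to allow for on a next step of this class computed alike: 1.1 kcal/mol around the barrier at B3LYP/def2-SVP with the class's median added, as in eight of ten or more of these steps. On this step itself 10.9 kcal/mol with the median added gives 8.8 kcal/mol, 1.1 kcal/mol from the 7.7 kcal/mol at B3LYP-D3(BJ)/def2-SVP: within that allowance; with nothing added the two barriers lie 3.2 kcal/mol apart; this step is itself among the 308 steps counted.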